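The bonds to be made and broken are named by the atom labels of the reaction as drawn: `CC(=O)[C:3]#[N+:2][O-:5].CN(C)C(=O)[C:6]#[CH:1]>>CC(=O)[c:3]1[n:2][o:5][cH:1][c:6]1C(=O)N(C)C`.

The step drawn here, read from left to right, is a 1,3-dipolar cycloaddition of a nitrile oxide to an alkyne.

On the left stand two molecules. One of them, `CC(=O)[C:3]#[N+:2][O-:5]`, is the nitrile oxide: C3 is joined to N2 by a triple bond and N2 to O5 by a single bond, with a formal positive charge on N2 and a formal negative charge on O5. The other, `[CH:1]#[C:6]C(=O)N(C)C`, is the alkyne, with a triple bond between C6 and C1. On the right stands one molecule, `CC(=O)[c:3]1[n:2][o:5][cH:1][c:6]1C(=O)N(C)C`, without formal charges, built on a five-membered ring of C3, N2, O5, C1 and C6. C3-C6 is a new bond, and it joins the two carbons that bear the carbonyl substituents. O5-C1 is a new bond, from the terminal oxygen of the nitrile oxide to the alkyne carbon that bears hydrogen. No pair of bonded atoms comes apart in the drawing. C3-N2 is drawn triple on the left and double in the ring, and C6-C1 is drawn the same way. C3 bears an acetyl group, C6 bears the dimethylamide group through its carbonyl carbon, and C1 bears one hydrogen. N2 and O5 bear no substituent.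

Only the level of the energy changes: the geometries are those of B3LYP-D3(BJ)/def2-SVP; the energies are electronic, in the gas phase; reaction energies are differences between the separate, relaxed molecules of the two sides. The reaction energy of this step is -84.2 kcal/mol at M06-2X/def2-TZVP, -88.2 kcal/mol at ωB97M-V/def2-TZVP, a shift of -4.0 kcal/mol. In this class, with 231 steps counted, the median shift is -4.8 kcal/mol and eight of ten fall between -5.4 kcal/mol and -3.9 kcal/mol; this step is among those counted and lies inside that span. On a further step of the class, the estimate of the reaction energy at ωB97M-V/def2-TZVP is the value at M06-2X/def2-TZVP less 4.8 kcal/mol, allowing 0.9 kcal/mol, that span's farthest reach from its median; such a margin covers the move from one level to the other and says nothing of the error left at the second. On this step: -84.2 kcal/mol less 4.8 kcal/mol gives -89.0 kcal/mol, against -88.2 kcal/mol at ωB97M-V/def2-TZVP, 0.8 kcal/mol away, inside the margin.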